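A: Here are the drawn structures: `CC[C@H](/C=C/C=C/C=C/C(=O)c1c(O)c(-c2ccc(O)cc2)c[nH]c1=O)C[OH:6].CN(C)c1cc[n+:8]([C:2](C)=O)cc1.CC(=O)[O-:5]>>CC[C@H](/C=C/C=C/C=C/C(=O)c1c(O)c(-c2ccc(O)cc2)c[nH]c1=O)C[O:6][C:2](C)=O.CC(=O)[OH:5].CN(C)c1cc[n:8]cc1`

B: What can be read off them?

A: The substrate carries a hydroxymethyl group, with H6 on O6. The acetyl dimethylaminopyridinium has the acetyl carbon C2 on the ring nitrogen N8, and N8 bears the positive charge. The acetate bears its negative charge on O5.

B: Which bonds change?

A: O6-C2 forms and H6-O5 forms; C2-N8 breaks and O6-H6 breaks. As drawn, the step is an acyl transfer from an acyl pyridinium ion to an alcohol, with a carboxylate taking the proton.

B: What would someone reason from that, before any calculation?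

A: The forecaster had the drawings, the changing bonds, the method and what was asked, but no number. The forecaster reasoned that the reactants should form a tight ion pair in the gas phase. The forecaster judged that part of that stabilisation would be given up as the charge reorganised. It reasoned that the two ions would stay close and that charge would be neutralised, which should limit the cost. The dimethylamino group should make the acyl group somewhat less electrophilic, but the pyridine should remain a good leaving group.

B: And the geometry of the transition state?

A: The forecaster reasoned that acetate would be a weaker base than an alkoxide in the gas phase, so proton transfer should be coupled to the attack. The forecaster expected O6-H6 to be clearly stretched, with H6 not yet fully on O5. The forecaster expected O6-C2 to be well formed, since the carbonyl carbon would have to pyramidalise substantially before the alcohol became acidic enough to give up its proton.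

B: Now the calculation. What stands behind its numbers?

A: OrbMol v2 (a neural network potential) provided both energies and geometries. The potential imitates ωB97M-V with def2-TZVPD. The electronic energies were corrected by a small network trained on similar steps at the potential's target DFT level. Energies are gas-phase electronic energy, counted from the starting minimum; in that minimum the molecules form a single complex.

B: What energy does the step carry?

A: The calculation puts the step at an energy change of -15.7 kcal/mol, between the minima at either end, where the products lie together as one complex.

B: And how high does the barrier lie?

A: The step has a barrier that comes to 8.5 kcal/mol. The blind forecast of 11.0 kcal/mol for the barrier was 2.5 kcal/mol too high. The barrier is counted from a single conformer and arrangement of the partners, and a lower one is not ruled out.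

B: Now the bonds, beginning with the one to the pyridine. How are the changes measured?

A: Bond orders are of Wiberg's kind, from GFN2-xTB. The structures have C2-N8 at 1.45 Å at the reactant end and C2-N8 at 1.52 Å at the saddle point. The saddle point carries a bond order of 0.84 for C2-N8.

B: Where is H6 relative to the acetate oxygen?

A: The computed geometries give an H6-O5 distance of 1.16 Å at the saddle point and H6-O5 at 0.98 Å at the product end of the path. The saddle point also has a bond order of 0.47 for H6-O5 at the saddle.

B: What about the new carbon-oxygen bond?

A: The product has O6-C2 at 1.36 Å at the path's end. The saddle point has a bond order of 0.31 for O6-C2 at the saddle point and O6-C2 at 1.99 Å in the transition structure. The forecast of 1.72 Å for O6-C2 turned out 0.27 Å too short.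

B: And the bond that H6 leaves?

A: The reactant has O6-H6 measuring 1.00 Å at the reactant end. The saddle point has a bond order of 0.36 for O6-H6 in the transition structure and O6-H6 at 1.25 Å at the transition state. The guess of 1.18 Å for O6-H6 ended up 0.07 Å too short. Zero-point energy is not part of the electronic energies, while a hydrogen moves in this step. The path ends with the pyridine off the carbon, and a shallow adduct in between cannot be ruled out at the reference level.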